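`C1C[C@H:4]2[N:2]=[N:9][C@@H:3]1[CH:8]=[N:5]2>>C1C[CH:4]=[N:5][CH:8]=[CH:3]1.[N:9]#[N:2]`

`C[Se][C@@H]1C[C@@H:4]2[N:2]=[N:9][C@H:3]1[CH:8]=[N:5]2>>C[Se][C@@H]1C[CH:4]=[N:5][CH:8]=[CH:3]1.[N:9]#[N:2]`

The two reactions shown share their class: either one, taken from left to right as drawn, is a retro-Diels-Alder loss of dinitrogen from the bridged adduct of an azine and an alkene or allene.

In both the hydrogen member and the methylseleno member, the left-hand side is one bicyclic molecule. Its bridgehead carbons C3 and C4 are joined by three bridges of two atoms each: N9 and N2 joined by a double bond, C8 and N5 joined by a double bond, and two saturated carbons. The right-hand side of each reaction holds two molecules. One is dinitrogen, made up of N9 and N2. The other is a six-membered ring with one nitrogen atom. The bonds C3-N9 and N2-C4 break and are gone from the right-hand side. N9-N2 rises to a triple bond, C3-C8 rises to a double bond, C4-N5 rises to a double bond, and N5-C8 drops to a single bond. The one changed group stands on the saturated carbon bonded to C3. In the hydrogen member this carbon carries two hydrogens; in the methylseleno member the methylseleno group, bonded through selenium, replaces one of them. On each side of both reactions this carbon is bonded directly to C3 and separated from C4 by one methylene carbon. The group therefore sits next to an atom whose bonds change.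

One definition serves both members: right-hand side less left-hand side, taken between the separate, relaxed molecules of the two sides; lower means more negative or less positive, and a lower member is named only where the two differ by more than 1.0 kcal/mol; reactants and products keep the structures optimised at B3LYP-D3(BJ)/def2-SVP, where their harmonic frequencies are computed as well; the reaction energies compared come from the single level B3LYP-D3(BJ)/def2-SVP, for the gas phase; in the free energies the temperature is 298.15 K and each molecule is an ideal gas at 1 atm; both reactions split one molecule into two; the entropy gained with the new free motion enters only the free energy, with a minus sign. For the reaction energy in electronic energy the calculation returns -30.2 kcal/mol for the hydrogen member and -32.1 kcal/mol for the methylseleno member, so that the methylseleno member lies 1.9 kcal/mol lower. In free energy, -45.6 kcal/mol is computed as the reaction energy of the hydrogen member, -48.2 kcal/mol as that of the methylseleno member; the difference comes to 2.6 kcal/mol, and the lower value belongs to the methylseleno member. On paper, the methylseleno member's reaction forwards and the hydrogen member's backwards add up to an exchange, whose energy is the methylseleno member's reaction energy less the hydrogen member's. As the kind of energy changes, the hydrogen member's reaction energy shifts by -15.4 kcal/mol, the methylseleno member's by -16.1 kcal/mol; the difference between the two changes by 0.7 kcal/mol, from -1.9 kcal/mol to -2.6 kcal/mol. Within the class (416 counted pairs from 385 reactions), the median sizes are 15.3 kcal/mol for the shift of a reaction energy and 0.2 kcal/mol for the change of a difference; in eight pairs out of ten the change stays at 0.4 kcal/mol or less; ranking is possible in electronic energy for 191 pairs: in free energy the ranking comes out the same in 174, opposite in none, too close to call in 17; this pair was itself counted for the class. If a further pair from the class is to be judged, carry the difference in electronic energy over unchanged; eight times out of ten the difference in free energy lies within 0.4 kcal/mol of that; the lower member stays the lower in 174 of 191 pairs that can be ranked; single reaction energies are shifted at least twice as much, 15.3 kcal/mol against 0.2 kcal/mol in the median; what is measured is the change of the kind of energy, not the error of the harmonic treatment. Carried over unchanged, this pair's difference would be off by 0.7 kcal/mol, outside the 0.4 kcal/mol allowed; the methylseleno member stays the lower member, in electronic energy and in free energy.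

How often such an estimate holds was counted on some computed cases of the class; for further cases it may hold less often.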